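`O=[N+]([O-])c1cccc([C:4]([CH:1]=[C:9]=[O:6])=[O:8])c1.C[C:2](C(F)(F)F)=[O:3]>>C[C@:2]1(C(F)(F)F)[O:8][C:4](c2cccc([N+](=O)[O-])c2)=[CH:1][C:9](=[O:6])[O:3]1`

`Clc1ccc([C:4]([CH:1]=[C:9]=[O:6])=[O:8])cc1.C[C:2](C(F)(F)F)=[O:3]>>C[C@@:2]1(C(F)(F)F)[O:8][C:4](c2ccc(Cl)cc2)=[CH:1][C:9](=[O:6])[O:3]1`

One class holds both reactions shown: taken from left to right as drawn, either one is a [4+2] cycloaddition of an alpha-oxoketene with a carbonyl compound to a 1,3-dioxin-4-one.

One group changes from one reaction to the other: the aryl ring on C4, a 3-nitrophenyl group in the 3-nitrophenyl member and a 4-chlorophenyl group in the 4-chlorophenyl member. In the 3-nitrophenyl member, the nitro group stands meta to the ring carbon attached to C4; in the 4-chlorophenyl member, the chlorine stands para to that carbon. The left-hand side of each member holds two molecules. One is the alpha-oxoketene: C4 carries the aryl ring, is double-bonded to O8 and joined to C1, and C1 is double-bonded to C9, which is double-bonded to O6. The other is the carbonyl compound: C2 is double-bonded to O3 and carries a methyl group and a trifluoromethyl group. The right-hand side holds one molecule, with a six-membered ring running C2, O8, C4, C1, C9, O3 and back to C2. O8-C2 and C9-O3 form. No pair of atoms loses its bond outright. C4-C1 rises to a double bond. O8-C4, C1-C9 and C2-O3 each drop to a single bond. On both sides the aryl ring stands directly on C4, an atom whose bonds change. The nitro group and the chlorine stand on that aryl ring, away from the atoms whose bonds change.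

Both reaction energies are defined alike: the difference between the separate, relaxed molecules of the two sides, with the left-hand side subtracted; the four numbers rest on the structures optimised in the gas phase; which member has the lower, that is the more negative, reaction energy is said only for differences above 1.0 kcal/mol; only the medium changes; the reaction energies stay electronic and at B3LYP-D3(BJ)/def2-SVP.

The reaction energies in the gas phase are -32.2 kcal/mol (the 3-nitrophenyl member) and -33.3 kcal/mol (the 4-chlorophenyl member): a difference of 1.1 kcal/mol, and the 4-chlorophenyl member lies lower.

In a conductor-like polarizable continuum model of acetonitrile the 3-nitrophenyl member shows a reaction energy of -30.5 kcal/mol, the 4-chlorophenyl member one of -30.9 kcal/mol; neither is named as the lower, since 0.4 kcal/mol is too close to call.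

Subtracting the 3-nitrophenyl member's reaction energy from the 4-chlorophenyl member's gives the energy of a formal exchange: the 4-chlorophenyl member's reaction forwards, the 3-nitrophenyl member's backwards.

The 3-nitrophenyl member's reaction energy shifts by +1.7 kcal/mol between the gas phase and the conductor-like model of acetonitrile; the 4-chlorophenyl member's shifts by +2.4 kcal/mol; the difference was -1.1 kcal/mol and becomes -0.4 kcal/mol: a change of 0.7 kcal/mol.

In this class, where 824 pairs of 468 reactions are counted, this change of medium shifts a reaction energy by 1.7 kcal/mol and the difference within a pair by 0.5 kcal/mol, median sizes; in eight pairs out of ten the difference changes by at most 1.1 kcal/mol; a lower member can be named in the gas phase in 551 pairs: in the conductor-like model of acetonitrile the same member is lower in 502, the other in 1, and the call is too close in 48; that count includes this pair.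

In the case of one more pair from this class, the difference in the gas phase is kept as the estimate in the conductor-like model of acetonitrile, with 1.1 kcal/mol either way covering eight cases out of ten; in 502 of the 551 ranked pairs the lower member stays the same; the 0.5 kcal/mol of a difference compares with 1.7 kcal/mol for a reaction energy on its own: at least double; agreement between the two settings is counted; the accuracy of the continuum model is a separate matter.

Carried over unchanged, this pair's difference would be off by 0.7 kcal/mol, within the 1.1 kcal/mol allowed; in the gas phase the lower reaction energy belongs to the 4-chlorophenyl member; in the conductor-like model of acetonitrile the call is too close.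

How often such an estimate holds was counted on some computed cases of the class; for further cases it may hold less often.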